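`F[C:9](=[CH2:6])[CH:1]=[O:2].CCO[CH:4]=[CH2:7]>>CCO[C@H:4]1[O:2][CH:1]=[C:9](F)[CH2:6][CH2:7]1`

`Cl[C:9](=[CH2:6])[CH:1]=[O:2].CCO[CH:4]=[CH2:7]>>CCO[C@@H:4]1[O:2][CH:1]=[C:9](Cl)[CH2:6][CH2:7]1`

Each of the two reactions drawn here, read from left to right, is a hetero-Diels-Alder reaction of a heterodiene with an alkene.

Common to both reactions is the alkene, ethyl vinyl ether, whose double bond lies between C4 and C7; the ethoxy group stands on C4, and C7 is a methylene end. Also common is the skeleton of the heterodiene, an unsaturated aldehyde whose four-atom chain runs from the carbonyl oxygen O2 through the aldehyde carbon C1 and through C9 to the methylene end C6. Two bonds form in each reaction: C6-C7 joins the methylene ends of the two molecules, and O2-C4 joins the carbonyl oxygen to the carbon bearing the ethoxy group. No bond breaks outright. C6-C9, C1-O2 and C7-C4 each drop to a single bond, and C9-C1 rises to a double bond. The one group that is changed stands on C9: the fluoro member carries a fluorine atom there, the chloro member a chlorine atom. C9 is an end of neither new bond; it is bonded directly to C6, an atom of the new C6-C7 bond, and to C1. Each product is a dihydropyran, a six-membered ring of O2, C1, C9, C6, C7 and C4, with the ethoxy group on C4, the halogen on C9 and the ring double bond between C1 and C9.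

Gaps of 1.0 kcal/mol or less are left uncalled; no structure is optimised anew in the solvent model: the geometries are the gas-phase ones; electronic energy and the level B3LYP-D3(BJ)/def2-SVP apply to every barrier here; for either member a barrier is the height above the separated molecules.

In the gas phase one finds a barrier of 12.2 kcal/mol for the fluoro member and of 8.9 kcal/mol for the chloro member; between the two lies a gap of 3.3 kcal/mol, the chloro member being the lower.

In a conductor-like polarizable continuum model of toluene the barrier is 12.3 kcal/mol for the fluoro member and 8.9 kcal/mol for the chloro member, a gap of 3.4 kcal/mol with the chloro member as the lower.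

Between the gas phase and the conductor-like model of toluene the two barriers move by +0.1 kcal/mol (the fluoro member) and 0.0 kcal/mol (the chloro member); the chloro member's barrier less the fluoro member's makes a gap of -3.3 kcal/mol before the change and of -3.4 kcal/mol after, a move of 0.1 kcal/mol.

Across 110 counted pairs of 138 reactions in this class, a barrier's move has a median size of 0.5 kcal/mol, a gap's move one of 0.2 kcal/mol, and eight of ten gaps move by no more than 0.6 kcal/mol; among the 65 pairs with a called gap in the gas phase the order is the same in the conductor-like model of toluene for 63, the other way round for none and too close to call for 2; this pair is one of those counted.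

Where a further pair of the class comes in, the gap in the gas phase carries over to the conductor-like model of toluene as it is, within 0.6 kcal/mol in eight cases of ten; a barrier by itself moves by 0.5 kcal/mol in the median, at least twice as far as a gap (0.2 kcal/mol); how true the continuum model is lies outside these numbers.

This pair's gap moves by 0.1 kcal/mol, within the allowance of 0.6 kcal/mol; the order of the two holds, with the chloro member the lower in the gas phase as in the conductor-like model of toluene.

How often such an estimate holds was counted on some computed cases of the class; for further cases it may hold less often.

B3LYP-D3(BJ)/def2-SVP puts the gas-phase barriers too low: on the same geometries ωB97M-V/def2-TZVP gives 20.5 kcal/mol for the fluoro member and 16.5 kcal/mol for the chloro member.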